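How high is the barrier for carrying the fluorinated aryl group from boron to palladium in this complex? The drawing sets out the step: `[Pd+:5](<-[P:6](c1ccccc1)(c1ccccc1)c1ccccc1)([c:3]1c(n2CCS(=O)(c2n1)=O)C(N1CCCCC1)=O)<-[OH:2][B-:1](O)(O)[c:4]1ccc(F)cc1>>[Pd:5]([c:3]1nc2S(=O)(CCn2c1C(=O)N1CCCCC1)=O)(<-[OH:2][B:1](O)O)(<-[P:6](c1ccccc1)(c1ccccc1)c1ccccc1)[c:4]1ccc(F)cc1`. What happens here is a transmetalation from boron to palladium. At the start, Pd5 carries a formal positive charge and holds a heteroaryl ring through C3; the neighbouring ring carbon bears a piperidine amide, and the fused second ring holds a sulfone. B1 carries a formal negative charge and holds three oxygens, O2 among them, together with the para-fluorophenyl ring at C4. Both geometries and energies stem from a neural network potential named OrbMol v2. The phosphine is triphenylphosphine, bound through P6. At the start C4 is bound to B1 and already reaches the fourth site on Pd5.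

The forecaster saw a positive charge on Pd5 and a negative charge on B1, an ion pair held within one molecule, and reasoned that collapsing this separation in the gas phase should release considerable energy. It judged that the electron-poor heteroaryl group made Pd5 more electrophilic and better able to pull the aryl group from boron, while the fluorine counted as a small perturbation. As C4 already touched Pd5 and O2 already tethered boron to the metal, it took the ring of Pd5, O2, B1 and C4 to be preorganized, with the main cost lying in ring strain and in stretching the bond from C4 to B1. It noted that C4 would end opposite the phosphine, which it thought would weaken the new bond and temper both the driving force and the ease of transfer, and it settled on a modest barrier. For the end of the step it pictured a neutral boron donating weakly through O2, and it let the lost attraction between palladium and oxygen offset part of the gain from the new bond to the aryl carbon, which led it to a clearly downhill step rather than a steeper one. At the transition state it placed the forming bond nearly complete but still long and the breaking bond stretched, a fairly early transfer.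

Values are gas-phase electronic energy, measured from the starting form, unless noted. The path requires a climb of 10.7 kcal/mol in electronic energy to the saddle point, and the thermal treatment yields a barrier of 10.5 kcal/mol in free energy at 298 K, low modes after Grimme. The path was followed from a single initial conformer. The forecast of 9.0 kcal/mol for the barrier in electronic energy lay 1.7 kcal/mol too low. The second minimum sits 10.9 kcal/mol below the first in electronic energy, and the free energy of the step at 298 K comes to -11.2 kcal/mol. That leaves a return barrier of 21.6 kcal/mol in electronic energy. On end minus start in electronic energy the forecaster named -17.0 kcal/mol, which is 6.1 kcal/mol too low. The potential was built to copy ωB97M-V in def2-TZVPD.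

The bond Pd5-C4 is completed, and C4-B1 is lost. Pd5-C4 moves from 2.31 Å through 2.13 Å at the transition state to 2.05 Å, and in the first minimum C4-B1 is 1.66 Å, at the transition state 2.01 Å. The guess for the forming bond at the transition state, 2.18 Å, turned out 0.05 Å too long, and on the breaking bond at the saddle point the forecaster named 1.85 Å, which is 0.16 Å too short. Around Pd5, C4 faces P6 and O2 faces C3 at the saddle. The angle C3-Pd5-O2 is 172° in the first minimum, 169° in the transition state and 179° in the second minimum, and in the first minimum the angle C3-Pd5-C4 is 105°, at the transition state 92°, in the second minimum 88°. In the first minimum Pd5-O2 is 2.10 Å, at the transition state 2.13 Å, and B1-O2 stands at 1.48 Å at the transition state, against 1.56 Å in the first minimum and 1.39 Å in the second minimum. Pd5-C3 comes to 1.96 Å at the saddle, against 1.96 Å in the first minimum and 1.95 Å in the second minimum. Only this step of the coupling was computed, starting from the bound boronate.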